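As drawn, `FC(F)[C:7]#[N+:9][S-:4].C/[N:5]=[CH:6]/CC(F)F>>C[N:5]1[S:4][N:9]=[C:7](C(F)F)[C@H:6]1CC(F)F` puts a difluoromethyl group on C7 of the first partner; the second partner has a methyl group on N5, and on C6 a methylene group that is itself capped by a difluoromethyl group.

As drawn, from left to right, this step is a 1,3-dipolar cycloaddition of a nitrile sulfide to an imine. This way round is one of two ways in which these two partners could add; calculation alone does not settle which way such partners take in an experiment.

The first reactant, `FC(F)[C:7]#[N+:9][S-:4]`, is an open chain of C7, N9 and S4, with a triple bond C7-N9, a formal positive charge on N9 and a formal negative charge on S4. The second reactant, `C/[N:5]=[CH:6]/CC(F)F`, is an open-chain imine whose double bond is C6-N5, and C6 also carries one hydrogen. The product, `C[N:5]1[S:4][N:9]=[C:7](C(F)F)[C@H:6]1CC(F)F`, is a single molecule with a five-membered ring made up of S4, N5, C6, C7 and N9. Two bonds are new on this side: C7-C6 joins the carbon end of the first reactant to the imine carbon, and S4-N5 joins the sulfur end of that reactant to the imine nitrogen. No bond breaks in the drawing. C6-N5 drops to a single bond. C7-N9, triple on the left, stands as a double bond on the right. The formal charges on N9 and S4 are absent from the product. C6 is a stereocentre in the product, drawn with one definite configuration.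

The class is one in which two molecules become one; both reaction energies are taken between the separate, relaxed molecules of the two sides, the reactant side's energy being taken off the product side's; the level is B3LYP-D3(BJ)/def2-SVP in the gas phase, for geometries and harmonic frequencies too; 298.15 K, every species an ideal gas at 1 atm. This step's reaction energy is -38.6 kcal/mol in electronic energy and -20.2 kcal/mol in free energy: a correction of +18.4 kcal/mol. Two molecules end as one, so free motion has turned into vibration: the entropy term alone comes to +15.6 kcal/mol; zero-point energy and thermal enthalpy make up the other +2.8 kcal/mol of the correction. Over 22,021 computed steps of every class in which two molecules become one (up to 28 non-hydrogen atoms), +18.1 kcal/mol is the median correction, and from +16.1 kcal/mol to +19.7 kcal/mol lie four in five; so a step of no known class is estimated by its electronic reaction energy plus 18.1 kcal/mol, with 2.0 kcal/mol as the margin. The margin is too narrow for some kinds of joining, though, whose correction is only about 15 kcal/mol. Counting this class alone, 69 steps give a median correction of +17.5 kcal/mol, four in five between +15.9 kcal/mol and +18.8 kcal/mol; the step told here stands inside that range. For a further step of the class: add 17.5 kcal/mol to its electronic reaction energy to obtain the one in free energy; margin 1.6 kcal/mol, as far as that range reaches from the median; the margins told here describe the correction's spread, not the reaction energy's accuracy. For this step the coarser estimate is -20.5 kcal/mol, the computed value -20.2 kcal/mol: 0.3 kcal/mol away, inside the coarser rule's margin of 2.0 kcal/mol. The class's rule, worked likewise: -38.6 kcal/mol plus 17.5 kcal/mol gives -21.1 kcal/mol, 0.9 kcal/mol from the computed -20.2 kcal/mol, inside the class's margin of 1.6 kcal/mol; on this step the rule by the count of molecules is the closer of the two. This step's electronic reaction energy is better taken from ωB97M-V/def2-TZVP, which on the same geometries gives -47.6 kcal/mol.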